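One bond has to be made and one broken in `Fc1cccc(/[CH:8]=[CH:6]\[CH2:9][O:7][CH:3]=[CH2:4])c1>>Fc1cccc([C@@H:8]([CH2:4][CH:3]=[O:7])[CH:6]=[CH2:9])c1`: C4-C8 forms and O7-C9 breaks. Read along the reactant, the reacting atoms run as an open chain. The terminal methylene C4 is double-bonded to C3, C3 is bound to the ether oxygen O7, O7 to the methylene C9, C9 to C6, and C6 is double-bonded to C8, which carries the fluorophenyl ring. The fluorine stands meta to this chain on the ring. The oxygen links a vinyl group on one side to an allyl unit on the other, and the step is a Claisen rearrangement of an allyl vinyl ether. The C6-C8 double bond is drawn cis: the fluorophenyl ring on C8 and the methylene C9 on C6 stand on one side of it. The two ends of the chain, C4 and C8, are the carbons that have to meet.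

The remaining four bonds of the chain change their order in answer. C3-O7 rises to a double bond, and O7 ends as the oxygen of an aldehyde group. C4-C3 drops to a single bond, which leaves C4 a methylene between C3 and C8. On the other side of the oxygen, C9-C6 rises to a double bond and C6-C8 drops to a single bond, and C6 and C9 end as a vinyl group on C8. C8 then carries four different groups: a hydrogen, the fluorophenyl ring, the vinyl group and the chain through C4 to the aldehyde. The product is drawn with one configuration at this stereocentre. No hydrogen changes its atom, and the fluorophenyl ring keeps all its bonds. At the saddle point the reacting atoms C4, C3, O7, C9, C6 and C8 form a ring of six atoms, in a boat shape. How high is the barrier through that saddle point?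

Each number in a solvent rests on single points at the gas-phase geometries, in electronic energy at B3LYP-D3(BJ)/def2-SVP, and is set against the gas phase; the barrier is counted from the minimum at the reactant end of the path; up to 0.5 kcal/mol counts as about the same. The calculation finds a barrier of 33.4 kcal/mol in the gas phase for this rearrangement. With the conductor-like model, acetonitrile lowers the barrier by 1.3 kcal/mol; toluene lowers it by 0.7 kcal/mol. With SMD, acetonitrile lowers the barrier by 0.8 kcal/mol; toluene lowers it by 0.4 kcal/mol: the second counts as about the same as in the gas phase. The conductor-like model and SMD lie within 0.5 kcal/mol of each other in the barrier, for each solvent. The charges are IAO charges. The labelled atoms are the chain atoms C4, C3, O7, C9, C6 and C8 as drawn: at them C4-C8 forms, O7-C9 breaks, C3-O7 and C9-C6 each rise to a double bond, and C4-C3 and C6-C8 each drop to a single bond. The labelled atoms bear 0.16 e more charge, whatever its sign, at the transition state than at the reactant end of the path. Take 100 steps computed alike whose labelled atoms bear over 0.10 e more charge, signs aside, at the transition state: acetonitrile in the conductor-like model lowers the barrier in 64 of them, leaves it about the same in 20 and raises it in 16; this step is among the 64 with the lower barrier; in SMD acetonitrile lowers this step's barrier.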